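The forecaster had the drawn structures, the bonds that change, the method and the medium. It had no energy, no distance and no bond order from the calculation. The starting material is `N#Cc1cccc(/[CH:9]=[CH:7]/[CH2:4][O:3][C:2]#[N:5])c1`. An aryl ring with a cyano group stands on C9, and C9 is doubly bonded to C7. C7 is joined to the methylene carbon C4, and C4 carries O3 of a cyanate group, whose carbon C2 is triply bonded to N5. The product is `N#Cc1cccc([C@@H:9]([N:5]=[C:2]=[O:3])[CH:7]=[CH2:4])c1`.

What has to happen can be read off these two drawings. N5-C9 forms and O3-C4 breaks. C4-C7 rises to a double bond, and C7-C9 drops to a single bond. C2-O3 rises to a double bond, while N5-C2 drops to a double bond. The six atoms C9, C7, C4, O3, C2 and N5 lie one behind the other in a chain, so joining its two ends closes a ring of six atoms.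

How high should the barrier be? The forecaster reasoned that the isocyanate group would be considerably more stable than the cyanate ester, so that the step should run strongly downhill. It expected the loss of conjugation between the aryl ring and the C7-C9 double bond to trim that driving force without cancelling it. The forecaster thought that the cyano group on the ring would nudge the barrier up only slightly. It also assumed that this kind of rearrangement would be thermally facile. A modest barrier was what the forecaster concluded.

Where on the way should the saddle point lie? The forecaster argued that a clearly exothermic step should have an early transition state. It pictured O3-C4 as stretched somewhat beyond its normal length, and it expected N5-C9 to be still long.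

Now the calculation, beginning with the geometry. In the starting material the optimised structure has O3-C4 measuring 1.47 Å at the reactant end of the path. At the saddle point the same bond appears as O3-C4 measuring 2.08 Å at the transition state. On this breaking bond: the forecast of 1.95 Å for O3-C4 came out 0.13 Å too short, which counts as a hit.

The other end of the chain is the next thing to look at. The saddle point has N5-C9 measuring 2.48 Å, and the finished bond is found as N5-C9 measuring 1.45 Å at the product end of the path. The blind forecast of 2.30 Å for N5-C9 at the transition state came out 0.18 Å too short.

What does the motion across the saddle point consist of? The structure has a single imaginary frequency of 248i cm-1. In that vibration, of the stretching of the two forming and breaking bonds in the imaginary mode, O3-C4 makes up 67%, and of the stretching of the two forming and breaking bonds in the imaginary mode, N5-C9 makes up 33%.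

How far has each bond come? A word on the quantities used: the bond orders are of Wiberg's kind, in the IAO basis and the charges are IAO charges, at B3LYP-D3(BJ)/def2-SVP. The breaking bond shows a bond order of 0.31 for O3-C4 at the transition state, and the forming one a bond order of 0.16 for N5-C9. Counted as progress, O3-C4 has made 64% of its change in bond order, whereas N5-C9 has made 16% of its change in bond order. The carbon chain between them has a bond order of 1.45 for C4-C7 and a bond order of 1.47 for C7-C9. In the cyanate group the analysis finds a bond order of 1.52 for C2-O3 and a bond order of 2.38 for N5-C2. As for the sequence, along the path N5-C9 lags behind O3-C4, and the path runs in one stage.

Which place on the way does this amount to? On average the two forming and breaking bonds stand at 40% of their change in bond order at the transition state. Regarding the position of the saddle point, the blind forecast that the transition state would be early holds: the transition state is early.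

Do the charges move as well? The two ends of the cyanate group come in pairs. The nitrogen goes from N5 with a charge of -0.31 e at the reactant end of the path to N5 with a charge of -0.42 e at the transition state. The oxygen goes from O3 with a charge of -0.29 e at the reactant end of the path to O3 with a charge of -0.39 e at the transition state. On the carbon side, the benzylic carbon goes from C9 with a charge of -0.10 e at the reactant end of the path to C9 with a charge of -0.01 e at the transition state.

The energies remain. Their convention comes beforehand: unless something else is named, an energy here is an electronic energy at ωB97M-V/def2-TZVP on geometries from B3LYP-D3(BJ)/def2-SVP in the gas phase, and a barrier is counted from the minimum at the reactant end of the path. Across the whole step the two minima are separated by a reaction energy in electronic energy between the minima at the two ends of the path at ωB97M-V/def2-TZVP//B3LYP-D3(BJ)/def2-SVP in the gas phase that comes to -24.2 kcal/mol.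

How high is the climb to the saddle point? The computed path has a barrier in electronic energy above the minimum at the reactant end of the path at ωB97M-V/def2-TZVP//B3LYP-D3(BJ)/def2-SVP in the gas phase that comes to 18.4 kcal/mol. Set against this number, the blind forecast of 21.0 kcal/mol for the barrier in electronic energy above the minimum at the reactant end of the path at ωB97M-V/def2-TZVP//B3LYP-D3(BJ)/def2-SVP in the gas phase came out 2.6 kcal/mol too high.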